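How does this ring diene add to this substituted alkene, endo or exo, and how high is the barrier each way?

Let us take it slowly and begin with the drawings. The diene is `C1[CH:2]=[CH:1][CH:4]=[CH:6]1`, a ring of five carbons. Its two ends are C2 and C6, both joined to the ring's one methylene carbon, and its inner carbons are C1 and C4. The partner is `COC(=O)[C:3](CO)=[CH2:5]`. Its C5 end is a plain methylene end, while C3 carries two groups, an ester group and a hydroxymethyl group.

The whole change as drawn is `C1[CH:2]=[CH:1][CH:4]=[CH:6]1.COC(=O)[C:3](CO)=[CH2:5]>>COC(=O)[C@:3]1(CO)[C@@H:6]2C[C@@H:2]([CH:1]=[CH:4]2)[CH2:5]1`. Two bonds form, C2-C5 and C6-C3, and the reacting atoms make a ring of six atoms at the transition state. C1-C4 rises to a double bond. C2-C1 drops to a single bond, C4-C6 drops to a single bond and C5-C3 drops to a single bond.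

Both paths make those very bonds, so the fork lies in the alkene's orientation alone. The reference group is the ester group. On the endo path it points towards the diene's two inner carbons, and on the exo path it points away from them. The exo path ends in `COC(=O)[C@@:3]1(CO)[CH2:5][C@@H:2]2[CH:1]=[CH:4][C@H:6]1C2` and the endo path in `COC(=O)[C@:3]1(CO)[CH2:5][C@@H:2]2[CH:1]=[CH:4][C@H:6]1C2`, two products that differ in the arrangement at C3.

What would one expect from these structures alone? The forecaster reasoned that the endo path would bring the carbonyl of the ester group close to the diene, where its pi system could overlap with the diene orbital. On the exo path the hydroxymethyl group would have to tuck in against C1 and C4. The forecaster thought that a planar ester group would be thinner than a rotated hydroxymethyl group. The forecaster expected that the endo path would have the lower barrier, and that a real gap would separate the two.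

The setting, unless another is named: electronic energy, ωB97M-V/def2-TZVP//B3LYP-D3(BJ)/def2-SVP, the gas phase, with a barrier measured from the separated molecules.

Turning to the two barriers, the blind forecast that the endo path would have the lower barrier does not hold: the barrier in electronic energy above the separated molecules at ωB97M-V/def2-TZVP//B3LYP-D3(BJ)/def2-SVP in the gas phase on the endo path, 14.4 kcal/mol, is higher than that on the exo path, 13.0 kcal/mol. The blind forecast of 1.2 kcal/mol for the gap by which the endo path would lie below the other, both barriers taken in electronic energy above the separated molecules at ωB97M-V/def2-TZVP//B3LYP-D3(BJ)/def2-SVP in the gas phase, came out 2.6 kcal/mol too large.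

On the fork itself, the exo path is favoured over the endo path, of the paths computed, and the barrier in electronic energy above the separated molecules at ωB97M-V/def2-TZVP//B3LYP-D3(BJ)/def2-SVP in the gas phase of the endo path lies 1.4 kcal/mol above that of the exo path.

Now we can walk up to each transition state, and one convention comes in here: the bond orders are of Wiberg's kind, in the IAO basis, at B3LYP-D3(BJ)/def2-SVP. Start with the exo path, where the optimised structure has lengths of 2.09 Å for C2-C5 and 2.45 Å for C6-C3 at the exo transition state. Then take the endo path, whose saddle point shows lengths of 2.05 Å for C2-C5 and 2.46 Å for C6-C3 at the endo transition state.

Which of the two new bonds has moved on further in each? C2-C5 is further along than C6-C3 at the exo transition state, and at the endo transition state, C2-C5 is further along than C6-C3.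

And where along the path do the saddle points stand? In the calculation, the transition state is early in both paths.

Now set the two structures side by side. The two paths are about the same in the C6-C3 distance, the share of its change in bond order that C2-C5 has made and the share of its change in bond order that C6-C3 has made, all at the transition state. The distance that tells them apart is the other new bond: C2-C5 at the exo transition state, 2.09 Å, is longer than that bond at the endo transition state, 2.05 Å.

What about the far end of each path, the two products you saw drawn? There, the reaction energy in electronic energy between the separate, relaxed molecules of the two sides at ωB97M-V/def2-TZVP//B3LYP-D3(BJ)/def2-SVP in the gas phase on the exo path, -30.1 kcal/mol, and that on the endo path, -29.6 kcal/mol, are about the same.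

One last look, at the level of theory used for the geometries: the barrier in electronic energy above the separated molecules at B3LYP-D3(BJ)/def2-SVP in the gas phase on the endo path, 8.9 kcal/mol, is higher than that on the exo path, 5.6 kcal/mol.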